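Notes to self on this step: `FC(F)(F)[C:4]1=[C:8](Cl)[C:5](=[O:3])[C:7](=[O:10])[O:1]1>>[O+:10]#[C-:7].FC(F)(F)[C:4](=[O:1])[C:8](Cl)=[C:5]=[O:3]`.

Looking at these structures, the forecaster pictured C7 leaving the five-membered ring with O10 still on it, while the other ring atoms would unfold into an open chain. As drawn, from left to right, this step is a loss of carbon monoxide from a furan-2,3-dione to an alpha-oxoketene.

Reading the drawing first. The ring runs O1, C4, C8, C5, C7 and back to O1. C4 bears the trifluoromethyl group and C8 bears the chlorine. C5 carries O3 and C7 carries O10. C7 is bonded to O1 and to C5, and both of those ring bonds go: O1-C7 breaks and C7-C5 breaks. That frees C7 and O10 as carbon monoxide. In the open chain O1-C4 rises to a double bond, C5-C8 rises to a double bond and C8-C4 drops to a single bond, while in the carbon monoxide C7-O10 rises to a triple bond. C5 ends as the middle carbon of the ketene, still holding O3.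

Now the reasoning from the structures alone. The forecaster reasoned that a bond between two carbonyl carbons would be intrinsically weak and long. It expected C7-C5 to be strongly stretched at the transition state. The forecaster thought the ester-type O1-C7 would loosen as O1 took on double-bond character to C4. It guessed that O1-C7 would be somewhat less extended than C7-C5. The forecaster judged that the trifluoromethyl group and the chlorine would lower the barrier and leave the mechanism unchanged. It guessed a figure for the free-energy barrier from that picture. Although O1-C4, C5-C8, C8-C4 and C7-O10 all change order in the drawing, the forecaster mistakenly reasoned that bond breaking would be the only event and that the fragments should separate with little reorganization elsewhere. It expected a central transition state for that reason.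

Now the calculation, one breaking bond at a time. The path takes the ring from O1-C7 measuring 1.39 Å at the reactant end of the path to O1-C7 measuring 2.17 Å at the transition state. The forecast of 1.80 Å for O1-C7 was 0.37 Å too short. On the other side of C7 the path runs from C7-C5 measuring 1.56 Å at the reactant end of the path to C7-C5 measuring 2.06 Å at the transition state. The forecast of 2.05 Å for C7-C5 was 0.01 Å too short, which counts as a hit.

Lengths alone leave open how far each bond has come, and the electronic picture is the next thing to write down. The bond orders are of Wiberg's kind, in the IAO basis and the charges are IAO charges, at B3LYP-D3(BJ)/def2-SVP. The two breaking bonds stand at a bond order of 0.18 for O1-C7 at the transition state and a bond order of 0.36 for C7-C5. In the chain that is forming, the saddle point carries a bond order of 1.65 for O1-C4, a bond order of 1.38 for C5-C8 and a bond order of 1.20 for C8-C4. The two carbonyl groups come with a bond order of 2.44 for C7-O10 and a bond order of 1.98 for C5-O3.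

Next, the shape of the path. The path runs in one stage. Along the path O1-C7 changes before C7-C5. O1-C7 has made 82% of its change in bond order at the transition state, and C7-C5 has made 58% of its change in bond order. On average the two breaking bonds stand at 70% of their change in bond order. The pair comes with a synchronicity of 0.83 at the transition state. The blind forecast that the transition state would be central does not hold: the saddle point is late.

Charges, atom by atom along the two breaking bonds. C7 is the atom that leaves the ring, with C7 with a charge of 0.47 e at the reactant end of the path and then C7 with a charge of 0.29 e at the transition state. O1 stays with the chain, and the calculation has O1 with a charge of -0.30 e at the reactant end of the path and then O1 with a charge of -0.38 e at the transition state. C5, the future ketene carbon, comes with C5 with a charge of 0.30 e at the reactant end of the path and then C5 with a charge of 0.42 e at the transition state.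

Now the energies, which I kept for the end of these notes. The level is ωB97M-V/def2-TZVP//B3LYP-D3(BJ)/def2-SVP in the gas phase and the energies are given in free energy (low modes after Grimme, 1 atm), unless something else is named; a barrier is counted from the minimum at the reactant end of the path. The step as a whole comes with a reaction energy of 6.4 kcal/mol in free energy (low modes after Grimme, 1 atm) between the minima at the two ends of the path at ωB97M-V/def2-TZVP//B3LYP-D3(BJ)/def2-SVP in the gas phase.

Going from the gas phase to a conductor-like polarizable continuum model of toluene at B3LYP-D3(BJ)/def2-SVP, in electronic energy, moves the barrier, counted from the reactant at its lowest located minimum, by 0.9 kcal/mol, which counts as about the same. Then, going from the gas phase to the SMD (solvation model based on density) continuum model of toluene at B3LYP-D3(BJ)/def2-SVP, in electronic energy, raises the barrier, counted from the reactant at its lowest located minimum, by 1.9 kcal/mol. For the polar medium, going from the gas phase to a conductor-like polarizable continuum model of acetonitrile at B3LYP-D3(BJ)/def2-SVP, in electronic energy, raises the barrier, counted from the reactant at its lowest located minimum, by 1.7 kcal/mol. With the other model, going from the gas phase to the SMD (solvation model based on density) continuum model of acetonitrile at B3LYP-D3(BJ)/def2-SVP, in electronic energy, raises the barrier, counted from the reactant at its lowest located minimum, by 3.0 kcal/mol.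

The height itself, functional by functional, closes the page. The barrier in free energy (low modes after Grimme, 1 atm) above the minimum at the reactant end of the path in the gas phase, always with the saddle point and the minima on both sides as optimised at B3LYP-D3(BJ)/def2-SVP, comes to 24.3 kcal/mol at B3LYP-D3(BJ)/def2-SVP, 23.3 kcal/mol at M06-2X/6-311+G(d,p), 28.6 kcal/mol at PBE0-D3(BJ)/def2-TZVP, 29.6 kcal/mol at ωB97X-D/def2-SVP and 24.2 kcal/mol at ωB97M-V/def2-TZVP. The blind forecast of 30.0 kcal/mol for the barrier in free energy (low modes after Grimme, 1 atm) above the minimum at the reactant end of the path at ωB97M-V/def2-TZVP//B3LYP-D3(BJ)/def2-SVP in the gas phase was 5.8 kcal/mol too high.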